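Student: When the carboxyl group moves along this chain, where on the path does each of the two carbon-carbon bonds change, and how high is the climb?

Tutor: Start with what the drawing shows. The reactant is `O=[C:9](O)[CH2:6][NH:1]/[N:4]=[CH:3]/O`. C9 is the carbon of the carboxylic acid group, and it hangs on the methylene carbon C6. C6 is bonded to N1, which carries a hydrogen. N1 is bonded to N4, and N4 is doubly bonded to C3, a carbon that bears one hydrogen and a hydroxyl group. In the product, `O=[C:9](O)[C@H:3](O)/[N:4]=[NH+:1]/[CH2-:6]`, the acid group sits on C3, which now has four single bonds, and N1-N4 has become a double bond. N1 is drawn with a positive formal charge and C6 with a negative one. C9-C3 forms and C6-C9 breaks. The reacting atoms C9, C6, N1, N4 and C3 make a ring of five atoms at the transition state.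

What would somebody say who had only these drawings? The forecaster reasoned that a product with separated charges should lie high above the reactant, so the transition state should come late. It thought that the chain would be too short to bridge C6 and C3 comfortably, so the two bond events should overlap poorly. The forecaster expected C6-C9 to come apart before C9-C3 closes, with the acid carbon drifting over the two nitrogens in between. From this it expected a profile in two stages over a single transition state. The forecaster also argued that cutting a plain carbon-carbon bond should leave a localized negative charge on C6, so the barrier should be very high, but it was mistaken in calling that charge localized: in the product, C6 shares it with N4 by resonance.

Now walk the path. Two conventions are needed. For the energies, barriers are counted from the minimum at the reactant end of the path; unless something else is named they are given in electronic energy, in the gas phase, at B3LYP-D3(BJ)/def2-SVP. For the bonds, the bond orders are of Wiberg's kind, in the IAO basis.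

Look at where the acid carbon stands between its two partners in the opening part of the stretch: 25% into the stretch of the path in which the bonds change, the electronic energy at B3LYP-D3(BJ)/def2-SVP in the gas phase stands at 48.3 kcal/mol above the minimum at the reactant end of the path; C9-C3 is 2.47 Å long (bond order 0.05), C6-C9 is 2.04 Å long (0.69).

Next, ask where the top is. In the calculation, the transition state lies at 60% of the stretch of the path in which the bonds change. The climb to that point comes out as a barrier of 75.0 kcal/mol in electronic energy above the minimum at the reactant end of the path at B3LYP-D3(BJ)/def2-SVP in the gas phase. An energy on the same geometry with the second method yields a barrier of 78.4 kcal/mol in electronic energy above the minimum at the reactant end of the path at ωB97M-V/def2-TZVP//B3LYP-D3(BJ)/def2-SVP in the gas phase. As to the height, the blind forecast of 64.0 kcal/mol for the barrier in electronic energy above the minimum at the reactant end of the path at B3LYP-D3(BJ)/def2-SVP in the gas phase lies 11.0 kcal/mol under the calculated value.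

How is the saddle point placed with respect to the bond changes? The blind forecast that the transition state would be late does not hold: judged by how far the bond changes have come, the transition state is central.

Now the two carbon-carbon bonds one by one. The old bond is the one to C6: C6-C9 reaches half of its change at 46% of the stretch of the path in which the bonds change. For the new bond, C9-C3 reaches half of its change at 63% of that stretch. On the sequence of the two: the blind forecast that C6-C9 would change before C9-C3 along the path has the numbers leaning its way: they put C6-C9 ahead, though not by enough on every measure for a firm call.

Then the number of stages. The forecast that the path would run in two stages does not hold: the path has a single stage.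

Finally, look at the same two distances at the product end of the stretch, where C9 is to be found beside C3: 99% into the stretch of the path in which the bonds change, the electronic energy at B3LYP-D3(BJ)/def2-SVP in the gas phase stands at 55.3 kcal/mol above the minimum at the reactant end of the path; C9-C3 is 1.66 Å long (bond order 0.82), C6-C9 is 2.89 Å long (0.02).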